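In `[CH:6]#[N+:9][NH-:4].c1coc([C:1]#[N:7])n1>>c1coc(-[c:1]2[nH:4][n:9][cH:6][n:7]2)n1`, two new bonds have to be made, C6-N7 and N4-C1.

The step drawn here, read from left to right, is a 1,3-dipolar cycloaddition of a nitrile imine to a cyano group.

What does each molecule bring to these bonds? The nitrile imine `[CH:6]#[N+:9][NH-:4]` is a chain of three heavy atoms: C6 carries one hydrogen and a triple bond to N9, N9 bears the positive formal charge, and N4 carries one hydrogen and the negative formal charge. The other reactant, `[N:7]#[C:1]c1ncco1`, is an oxazole with a cyano group, C1 triple-bonded to N7, on the ring carbon between the ring oxygen and the ring nitrogen.

Which end joins which? The new bonds link C6, the carbon end of the nitrile imine, to the cyano nitrogen N7, and N4, its nitrogen end, to the cyano carbon C1.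

What becomes of the triple bonds? Nothing is drawn as broken outright: C6-N9 and N7-C1, each drawn triple in its reactant, are double bonds in the product as written with localised bonds. Both formal charges are gone.

What is the product? `[cH:6]1[n:9][nH:4][c:1](-c2ncco2)[n:7]1` is a triazole ring of five atoms, C1, N4, N9, C6 and N7, and the oxazole stands on C1.

All barriers rest on electronic energies from B3LYP-D3(BJ)/def2-SVP; barriers are heights above the separated molecules; the structures are the gas-phase ones throughout, and a solvent model is laid on them in single-point calculations.

For this step the calculation gives a barrier of 4.2 kcal/mol in the gas phase and of 5.4 kcal/mol in a conductor-like polarizable continuum model of toluene; that makes a shift of +1.2 kcal/mol.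

In the class as counted, 48 steps, a median shift of +2.1 kcal/mol is found, and a span of +1.2 kcal/mol to +2.6 kcal/mol for eight of ten; this step belongs to those counted and lies at the lower edge of that span.

With a further step of the class in view, its barrier in the gas phase plus 2.1 kcal/mol stands for the one in the conductor-like model of toluene, in most cases within 0.9 kcal/mol, the farthest that the span runs from its median; such a margin leaves the continuum model's own error aside.

For the step at hand, 4.2 kcal/mol plus 2.1 kcal/mol gives 6.3 kcal/mol, and the calculation in the conductor-like model of toluene has 5.4 kcal/mol, a distance of 0.9 kcal/mol, inside the margin; had nothing been added, 1.2 kcal/mol would lie between the two.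

How often such an estimate holds was counted on some computed cases of the class; for further cases it may hold less often.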